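`C[C:2](=O)[OH:6].NCC(O)(O)[CH3:4]`

Start with what sits at the reacting atoms. C2 is the carboxyl carbon of acetic acid: it carries a methyl group, a carbonyl oxygen and the hydroxyl oxygen O6. C4 is the methyl carbon of the other molecule, a geminal diol: it carries three hydrogens, H4 among them, and its one carbon neighbour bears two hydroxyl groups and an aminomethyl group. As drawn, with labels: `C[C:2](=O)[OH:6].NCC(O)(O)[CH3:4]>>C[C:2](=O)[CH2:4]C(O)(O)CN.[OH2:6]`. A carbon-carbon bond forms, a hydrogen-oxygen bond forms, a carbon-hydrogen bond breaks and a carbon-oxygen bond breaks: this pattern the step shares with the other members of its class, steps that start from two molecules, all from a public data set, all recomputed at one level. The sorting looks at the changing bonds and at which of them share an atom, at nothing beyond in the molecules; the members hold up to 10 non-hydrogen atoms.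

Now the same thing atom by atom, for my own use later. Both starting molecules are neutral as drawn, and so are both products. C4-H4 breaks and C2-O6 breaks, in the same step. C4-C2 forms between the two carbons, and H4-O6 forms between the hydrogen taken from C4 and the oxygen taken from C2. C4 and H4 come from the diol, C2 and O6 from the acid, so each new bond joins an atom of one molecule to an atom of the other. At the saddle point the reacting atoms C2, O6, H4 and C4 form a ring of four atoms. O6 already has a hydrogen of its own, so with H4 it makes water, `[OH2:6]`. The other product is `C[C:2](=O)[CH2:4]C(O)(O)CN`: C2 now bears C4 in place of O6 and is a ketone carbon, and C4 is now a methylene group between C2 and the diol carbon.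

Measured from the separated molecules, the two barriers share one level, B3LYP-D3(BJ)/def2-SVP, which also gave geometries and harmonic frequencies; each gas counts as ideal, 1 atm, 298.15 K; in this class two molecules meet at the saddle point. Zero-point energy, thermal enthalpy and entropy all change on the way up; the first two changes, and minus the temperature times the third, make the electronic barrier a free energy of activation. In electronic energy the barrier is 81.2 kcal/mol, in free energy 89.9 kcal/mol: this step's correction comes to +8.7 kcal/mol. +12.4 kcal/mol is the entropy term by itself: where two molecules moved and turned freely, one unit does so at the saddle point, and the rest has become vibration. Four in five of 71 counted steps of the class show a correction from +6.4 kcal/mol to +9.4 kcal/mol, median +8.2 kcal/mol; this step's correction lies inside that range. On a further step of the class add 8.2 kcal/mol to the electronic barrier and keep a margin of 1.8 kcal/mol: that held in at least four of five counted steps. Applied here the rule yields 89.4 kcal/mol, the calculation 89.9 kcal/mol; that leaves 0.5 kcal/mol, which is inside the margin.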